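The forecaster could see the structures and the list of bonds that change, and it could see no number from the calculation. The reaction as drawn is `n1[nH]c(cc(c1-c1ccccc1)/C=C(\[C@]([O-:10])([NH+:8]1CCCC1)OCC(F)(F)F)C(O)=O)=O.[O:1]=[c:2]1[nH:7]cccc1>>C1CCC[N:8]1[C@@](/C(=C\c1cc(=O)[nH]nc1-c1ccccc1)C(O)=O)(OCC(F)(F)F)[OH:10].[c:2]1(cccc[n:7]1)[OH:1]`. In the substrate, the ring nitrogen N8 carries H8 and a positive charge, and O10 carries a negative charge. N8 and O10 sit on one carbon, which also bears a trifluoroethoxy group. N8 is part of a five-membered ring. The acid group and the phenyl-bearing ring system are unchanged from left to right. In the pyridone, N7 carries H7 and C2 carries O1 as a carbonyl oxygen. On the right, O10 carries the former H7, O1 carries the former H8, and N8 and N7 carry no hydrogen. Two bonds form, O10-H7 and H8-O1. Two bonds break, N8-H8 and N7-H7. O1-C2 becomes a single bond. What happens here is a proton relay through 2-pyridone which converts a zwitterionic tetrahedral adduct into the neutral form.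

The forecaster reasoned that the gas phase would leave the charges of the substrate poorly stabilised. It expected the alkoxide oxygen to remain a strong base towards the hydrogen on the ring nitrogen. The forecaster reasoned that a cyclic arrangement with two short proton hops should need little movement of the heavy atoms, and it judged the barrier from that. It thought the two proton motions unlikely to be synchronous. The forecaster argued that O10 should be the strongest base present, so H7 should move first. It expected the gas-phase driving force to favour quenching that oxygen. It expected H7 to be largely delivered to O10 at the saddle point, with N7-H7 stretched.

The neural network potential OrbMol v2 produced geometries and energies. Barriers count from the minimum at the start of the path, as gas-phase electronic energy; in that minimum the molecules lie together as one complex.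

For the substrate and the pyridone the computation yields a 4.8 kcal/mol barrier. The blind forecast of 3.0 kcal/mol for the barrier ended up 1.8 kcal/mol too low. Next comes a reaction energy of -2.4 kcal/mol between the two end minima, the products staying together as one complex. A single arrangement and conformer of the partners was followed, and a lower one may exist.

The bonds are the next question. GFN2-xTB gave the bond orders, of Wiberg's kind. Begin with H8 on the charged ring nitrogen, with an N8-H8 distance of 1.05 Å at the start of the path. The saddle point shows N8-H8 of length 1.13 Å in the transition state and an N8-H8 bond order of 0.63. On the pyridone, O1 shows H8-O1 of length 1.40 Å at the saddle and an H8-O1 bond order of 0.26. The carbonyl carbon beside it shows an O1-C2 bond order of 1.36. The product has H8-O1 of length 1.00 Å in the path's last minimum.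

Now H7 and the negatively charged oxygen. The saddle point has an O10-H7 bond order of 0.49 in the transition state and O10-H7 measuring 1.16 Å in the transition state. The guess of 1.12 Å for O10-H7 proved 0.04 Å too short. The product has O10-H7 of length 0.99 Å at the path's end.

That leaves H7 on the ring nitrogen of the pyridone, with N7-H7 measuring 1.05 Å at the start of the path. The bond shows an N7-H7 bond order of 0.38 in the transition structure and N7-H7 measuring 1.34 Å at the saddle. The forecast of 1.35 Å for N7-H7 ended up 0.01 Å too long. The potential was fitted to ωB97M-V/def2-TZVPD. The energy of the saddle point was lowered by three tenths of a kcal/mol, to match DFT on like steps. Electronic energies hold no zero-point energy, while a hydrogen moves in this step.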